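Let us put on the board what the forecaster could see: the two drawn structures, the list of bonds that change, and the questions asked. No number of the calculation was in view. The reactant is `[H]/N=[CH:6]/[C:3](O)(C(O)(O)[CH:8]=[O:9])[OH:4]` and the product is `[H]/N=[CH:6]/[CH:8](C(O)(O)[C:3](O)=[O:4])[OH:9]`.

We read the drawing ourselves. C6 is the imine carbon, and in the reactant it is bonded to C3, a carbon that bears two hydroxyl groups. One of these is O4 with H4 on it. At the other side of the central diol carbon sits the aldehyde, C8 with O9. In the product C6 is bonded to C8. Between the two pictures C8-C6 forms and C3-C6 breaks. O9-H4 forms and O4-H4 breaks. C3-O4 rises to a double bond, and C8-O9 drops to a single bond. The reacting atoms C6, C3, O4, H4, O9 and C8 close a ring of six at the saddle point.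

Now the reasoning from the structures alone. The forecaster reasoned that the product would be much more stable than the reactant, since a diol carbon becomes an acid carbon and an aldehyde becomes an alcohol. From that it expected an early transition state. The proton should then still sit closer to O4 than to O9, so the old bond to hydrogen was expected to be only a little stretched and the new one still long. The forecaster argued that a carbon migration of this kind would carry a cost of its own, because the old carbon-carbon bond would have to be largely given up before the new one pays anything back. It therefore expected a barrier that would be high yet still passable.

We turn to the saddle point. For the geometry, the calculation gives lengths of 2.11 Å for C8-C6 and 1.43 Å for O9-H4 and 2.19 Å for C3-C6 and 1.08 Å for O4-H4 at the transition state. A word on terms: by bond order is meant the Wiberg bond order in the IAO basis, by charge the IAO charge, at B3LYP-D3(BJ)/def2-SVP on the data set's geometries. For the two carbon-carbon bonds the calculation gives a C3-C6 bond order of 0.31 at the transition state and a C8-C6 bond order of 0.37. On how far each has come: C3-C6 stands at 67% of its change in bond order, and C8-C6 stands at 38% of its change in bond order. For the proton: O4-H4 stands at 29% of its change in bond order, and O9-H4 stands at 28% of its change in bond order. Over the whole set, on average the four forming and breaking bonds stand at 41% of their change in bond order.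

Now we need energies, and for these the level is B3LYP-D3/TZVP in the gas phase and the energies are given in electronic energy, unless something else is named; a barrier is counted from the reactant as the data set optimised it on its own. The energies are the RGD1 data set's own, at B3LYP-D3/TZVP; the set assigned the saddle point to this reaction with a trained classifier and reports no path followed from it at a DFT level; bond orders and charges are ours, at B3LYP-D3(BJ)/def2-SVP on the data set's geometries. For the climb the calculation gives a 51.2 kcal/mol barrier in electronic energy at B3LYP-D3/TZVP in the gas phase (above the reactant as the data set optimised it on its own). Between the two sides it gives a reaction energy of -17.7 kcal/mol in electronic energy at B3LYP-D3/TZVP in the gas phase (between the molecules of the two sides, each as the data set optimised it on its own). For the back reaction it gives a reverse barrier of 68.9 kcal/mol in electronic energy at B3LYP-D3/TZVP in the gas phase (above the product as the data set optimised it on its own).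

The verdicts remain, item by item. On the height: the blind forecast of 38.0 kcal/mol for the barrier in electronic energy at B3LYP-D3/TZVP in the gas phase (above the reactant as the data set optimised it on its own) came out 13.2 kcal/mol too low. On the look of the saddle point: the blind forecast that the transition state would be early does not hold: the transition state is central. On the new bond to hydrogen: the blind forecast of 1.35 Å for O9-H4 at the transition state came out 0.08 Å too short, which counts as a hit. On the old one: the forecast of 1.12 Å for O4-H4 came out 0.04 Å too long, which counts as a hit.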